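`C[C:7]#[N+:4][CH2-:3].C1COC([C:2]#[N:5])O1`

The bonds to be made are C7-C2 and C3-N5, between the two partners of `C[C:7]#[N+:4][CH2-:3].C1COC([C:2]#[N:5])O1>>C[C:7]1=[N:4][CH2:3][N:5]=[C:2]1C1OCCO1`. The step drawn here, read from left to right, is a 1,3-dipolar cycloaddition of a nitrile ylide to a nitrile. The ylide holds its reacting atoms in a row: C7, N4 and C3. C7 is joined to N4 by a triple bond as drawn, and N4 is joined to C3 by a single bond. N4 carries the formal positive charge and C3 the formal negative charge. C3 is a methylene end, with two hydrogen atoms and no other group. C7 bears a methyl group. The nitrile partner offers C2 and N5, joined by a triple bond. N5 is the terminal atom and bears no substituent. C2 bears a ring carbon, and that carbon holds one hydrogen atom and two oxygen atoms. Those oxygen atoms belong to a five-membered ring of two oxygen and three carbon atoms, in which two methylene groups form the bridge between the oxygens. This ring stands unchanged in the product, still attached at C2.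

The drawn pairing joins carbon to carbon at one end and carbon to nitrogen at the other. C7-C2 forms between the two carbon atoms that bear substituents, so the methyl group and the ring substituent stand on neighbouring atoms of the product. C3-N5 forms between the two ends that carry no group other than hydrogen, so C3 becomes a methylene group lying between N4 and N5. No bond breaks outright. C2-N5 drops to a double bond. As drawn, the triple bond at C7 stands as a double bond to N4 in the product, and N4 keeps its single bond to C3. The formal charges of the ylide are gone, and the product is neutral. C7, N4, C3, N5 and C2 make up the new ring. The product is thus a five-membered ring of three carbon atoms and two nitrogen atoms, with two carbon-nitrogen double bonds. How far have C7-C2 and C3-N5 come at the saddle point between the two partners and this product?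

Energies are electronic, at B3LYP-D3(BJ)/def2-SVP in the gas phase, counted from the complex of the two partners; how far a bond has come means the share made of its change in Wiberg bond order between the path's two ends. 7.4 kcal/mol up to the saddle point, -58.3 kcal/mol from end to end of the path. The saddle point has C7-C2 at 2.19 Å (bond order 0.29) and C3-N5 at 2.56 Å (bond order 0.18). 22%: so far, on the mean, the two forming bonds have come at the saddle point; over 32 steps of the class, computed alike, the median is 23%, and the middle eight tenths run from 18% to 24%: this step lies inside that span. Cut in two at their median reaction energy, -57.0 kcal/mol, these steps part so: the more downhill half has its saddle points at a median of 22%, the other half at 24%: in this class the bonds have come less far at the saddle points of the more downhill steps; this step is of the more downhill half. Its class beside two others computed alike, in the order of their median reaction energies; each gives that median and the median of how far the bonds have come at the saddle points: this step's class, 32 steps: -57.0 kcal/mol, 23%; a 1,3-dipolar cycloaddition of a diazo compound to a thiocarbonyl group, 49 steps: -23.1 kcal/mol, 31%; a [1,5]-sigmatropic shift of a silyl group around a cyclopentadiene ring, 218 steps: +1.8 kcal/mol, 51%. In this step's class the bonds have come within 5 points of the class's median in eight of ten or more of the steps: so much to allow for on a next step of the class; less far the more downhill that next step is.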